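On seeing `O=[C:1]([N:7]=[N+:6]=[N-:5])[C:4]1(c2cccc(Cl)c2)CC1>>[N:5]#[N:6].O=[C:1]=[N:7][C:4]1(c2cccc(Cl)c2)CC1`, the forecaster thought of one motion: N7-N6 would break, dinitrogen would depart, and C4 would shift from C1 onto N7.

The step drawn here, read from left to right, is a Curtius rearrangement.

The structures can be read plainly. The reactant holds a three-membered carbocycle, and one carbon of that ring also carries a chlorophenyl group. That carbon is C4, and it is bonded to the carbonyl carbon C1. C1 also bears the azide chain through N7, with N6 and N5 beyond it. Two bonds must break, N7-N6 and C4-C1, and one forms, C4-N7, while N5 and N6 leave as dinitrogen. N5-N6 rises to a triple bond, and C1-N7 rises to a double bond in the product, where C1 is the central carbon of the cumulated unit.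

The forecaster judged that a quaternary ring carbon of this kind would migrate well. It reasoned that the bent ring bonds and the aryl group should help a bridging, partly cationic carbon, and that the chloro substituent would temper this help slightly. Migration should then be somewhat easier than for a simple alkyl analogue. The forecaster concluded that the barrier would sit a little below the usual range for such azides. For the geometry, it expected N7-N6 to be well stretched because dinitrogen expulsion would be the driving motion. C4-C1 should be only moderately elongated. The forecaster pictured C4 bridging between C1 and N7. It reasoned that the leaving bond would be far along while the migration would still be in progress, and it concluded that the transition state would be central.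

The energetics come first, and for these the level is ωB97M-V/def2-TZVP//B3LYP-D3(BJ)/def2-SVP in the gas phase and the energies are given in electronic energy, unless something else is named; a barrier is counted from the reactant at its lowest located minimum. The overall change carries a reaction energy in electronic energy between the separate, relaxed molecules of the two sides at ωB97M-V/def2-TZVP//B3LYP-D3(BJ)/def2-SVP in the gas phase that comes to -50.0 kcal/mol. Between reactant and products the path crosses a 30.6 kcal/mol barrier in electronic energy above the reactant at its lowest located minimum at ωB97M-V/def2-TZVP//B3LYP-D3(BJ)/def2-SVP in the gas phase. The blind forecast of 26.5 kcal/mol for the barrier in electronic energy above the reactant at its lowest located minimum at ωB97M-V/def2-TZVP//B3LYP-D3(BJ)/def2-SVP in the gas phase was 4.1 kcal/mol too low.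

The geometry can now be taken bond by bond. For the link between the ring and the carbonyl carbon, the optimised structures show C4-C1 measuring 1.50 Å at the reactant end of the path and C4-C1 measuring 1.58 Å at the transition state. The forecast of 1.80 Å for C4-C1 was 0.22 Å too long. The bond to the departing nitrogen appears in the calculation with N7-N6 measuring 1.24 Å at the reactant end of the path and N7-N6 measuring 1.77 Å at the transition state. The forecast of 1.65 Å for N7-N6 was 0.12 Å too short, which counts as a hit. The new bond has C4-N7 measuring 2.17 Å and C4-N7 measuring 1.43 Å at the product end of the path.

Distances give only part of the account of the bonding, and here by bond order is meant the Wiberg bond order in the IAO basis, by charge the IAO charge, at B3LYP-D3(BJ)/def2-SVP. The saddle point carries a C4-N7 bond order of 0.16 at the transition state, a C4-C1 bond order of 0.76 and an N7-N6 bond order of 0.50. Beside these stand a C1-N7 bond order of 1.44 and an N6-N5 bond order of 2.86. On the central nitrogen of the azide chain the calculation places 0.36 e on N6 at the reactant end of the path and 0.15 e on N6 at the transition state. Its neighbour has -0.33 e on N7 at the reactant end of the path and -0.26 e on N7 at the transition state.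

As for the sequence, along the path the bonds change in one stage, and within that single passage along the path N7-N6 changes before C4-C1. For the two carbon bonds at the migrating centre, along the path C4-C1 and C4-N7 change together. The extent of change can be stated bond by bond: N7-N6 has made 65% of its change in bond order at the transition state, and C4-C1 has made 23% of its change in bond order. For the new bond, C4-N7 has made 15% of its change in bond order. On average the three forming and breaking bonds stand at 34% of their change in bond order. The blind forecast that the transition state would be central does not hold: the transition state is early.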